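Which bonds have to be made and broken in `Oc1ccc(-[c:4]2[n:9][n:3][cH:6][n:2][n:11]2)cc1.[CH:5]#[CH:10]>>Oc1ccc([C@@:4]23[N:9]=[N:3][C@@H:6]([N:2]=[N:11]2)[CH:10]=[CH:5]3)cc1`, and what does this step cost?

Two bonds have to be made, C4-C5 and C6-C10; what has to be broken is bond order, in the ring of the left-hand molecule and in the triple bond of the right-hand one.

As drawn, from left to right, this step is a Diels-Alder reaction of an azine with an alkyne.

The azine is a tetrazine, a six-membered ring of two carbons and four nitrogens, running C4, N9, N3, C6, N2, N11 and back to C4. C4 and C6 stand opposite each other in that ring, and each is joined to two nitrogens. C4 carries a para-hydroxyphenyl group, and C6 carries a hydrogen. The alkyne is ethyne, with C5 and C10 joined by the triple bond and one hydrogen on each carbon.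

Within the azine ring, C4-N9, C4-N11, N3-C6 and N2-C6 each drop to a single bond, while N9-N3 and N11-N2 each rise to a double bond. The triple bond C5-C10 becomes a double bond.

The product is a bicyclic molecule with C4 and C6 as its bridgeheads, and the new bridge between them is C5-C10. C4 now bears the para-hydroxyphenyl group, two nitrogens and C5; C6 bears its hydrogen, two nitrogens and C10.

Both barriers start from the separated molecules; B3LYP-D3(BJ)/def2-SVP is the level of geometries, harmonic frequencies and energies alike; the gases are ideal, 1 atm each, 298.15 K; in this class two molecules meet at the saddle point. Zero-point energy, thermal enthalpy and entropy all change on the way up; the first two changes, and minus the temperature times the third, make the electronic barrier a free energy of activation. This step shows 15.1 kcal/mol as electronic barrier and 26.8 kcal/mol in free energy, hence a correction of +11.7 kcal/mol. At the saddle point the two partners travel and tumble as one body; the free motion that is lost shows in the entropy term, +11.8 kcal/mol by itself. Counted over 182 of the class's steps, the correction has a median of +14.5 kcal/mol; the middle four fifths reach from +12.5 kcal/mol to +16.4 kcal/mol; the step told here lies under that range. Add 14.5 kcal/mol to a further step's electronic barrier to estimate its barrier in free energy; of the class's counted steps at least four in five lay within the margin, 2.0 kcal/mol. On this step the rule predicts 29.6 kcal/mol, the calculation finds 26.8 kcal/mol, 2.8 kcal/mol away, outside the margin.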